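Student: In `C[C:4](=[N:9]/N)/[C:3](C)=[CH:5]/N>>C[C:4]12[N:9](N)[C:3]1(C)[CH:5]2N`, which bonds have to be made and changed among C4, C5, C3 and N9, and what barrier does the step have in two kinds of calculation?

Tutor: The class of this step gathers steps that start from one molecule, drawn from a public data set and recomputed alike, in each of which, as here, a carbon-carbon bond forms, a carbon-nitrogen bond forms, a carbon-carbon double bond becomes a single bond and a carbon-nitrogen double bond becomes a single bond. Of a structure only the changing bonds, and which of them have an atom in common, decide on membership; 9 non-hydrogen atoms is the largest member's size. Take the chain N9, C4, C3, C5 of the reactant, an open-chain molecule. C4-C5 forms between an inner atom of the chain and its carbon end, and C3-N9 forms between the other inner atom and its nitrogen end. C3-C5 drops to a single bond, and C4-N9 drops to a single bond. In the reactant these four atoms carry a double bond at each end of the chain and a single bond in its middle. C3 and C4 each carry a methyl group. N9 carries an amino group, and C5 carries a hydrogen and an amino group of its own. At the saddle point the reacting atoms form a ring of four atoms. The product has two new three-membered rings, one of C3, C4 and C5 and one of C3, C4 and N9, which share C3 and C4, and it has no double bond left.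

Electronic energies in the gas phase, barriers from the minimum at the reactant end of the path; both levels on geometries from B3LYP-D3(BJ)/def2-SVP. Between M06-2X/def2-TZVP and ωB97M-V/def2-TZVP this step's barrier moves by -1.3 kcal/mol: from 85.4 kcal/mol to 84.1 kcal/mol. That move has a median of -1.3 kcal/mol in its class (91 steps computed alike) and runs from -2.8 kcal/mol to +0.5 kcal/mol in eight of ten: this step lies inside that span. Here the allowance outweighs the class's median move, -1.3 kcal/mol; the barrier at ωB97M-V/def2-TZVP of a next step computed alike is estimated by its barrier at M06-2X/def2-TZVP with the class's median added, give or take 1.8 kcal/mol: eight of ten or more of the counted steps lay inside. With nothing added this step's barriers at M06-2X/def2-TZVP and at ωB97M-V/def2-TZVP lie 1.3 kcal/mol apart; the class's median added gives a sum of 84.1 kcal/mol, 0.0 kcal/mol away: within the allowance. This step is one of the 91 steps counted.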